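Exam question: trace the step `CN(C)C(=O)[C:9]#[N+:6][S-:4].CS[CH:3]=[CH2:5]>>CS[C@H:3]1[C:9](C(=O)N(C)C)=[N:6][S:4][CH2:5]1` from the drawn structures to its barrier.

Where between reactant and product does the transition state of this step lie? The step drawn here, read from left to right, is a 1,3-dipolar cycloaddition of a nitrile sulfide to an alkene. Partner A is `CN(C)C(=O)[C:9]#[N+:6][S-:4]`, which bears S4, N6 and C9, and partner B is `[CH2:5]=[CH:3]SC`, which bears C3 and C5.

Which groups sit on the reacting atoms? In partner A, C9 carries the dimethylamide group and is triply bonded to N6, which carries S4. In partner B, C3 carries the methylthio group and C5 is the methylene end. Which bonds have to change? C9-C3 and S4-C5 form in the same step. C3-C5 drops to a single bond, and C9-N6 is drawn triple in partner A and double in the product. The product is a five-membered ring holding sulfur, nitrogen and three carbons.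

How long are the forming bonds at the saddle point? The optimised structure has C9-C3 at 2.16 Å and S4-C5 at 2.78 Å at the transition state. Beside these stand C9-C3 at 1.52 Å at the product end of the path and S4-C5 at 1.85 Å.

How far has each bond come in its bond order? The charges are IAO charges and the bond orders are of Wiberg's kind, in the IAO basis, at B3LYP-D3(BJ)/def2-SVP. C9-C3 has covered 31% of the way to its product bond order at the transition state, and S4-C5 has covered 27% of the way to its product bond order. The two old multiple bonds carry a bond order of 2.13 for C9-N6 and a bond order of 1.63 for C3-C5. On average the two forming bonds stand at 29% of their change in bond order, and the transition state is early. Does an intermediate lie on the way? The path has a single stage.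

For the energies that follow, barriers are counted from the complex of the two partners; unless something else is named they are given in electronic energy with zero-point energy, in the gas phase, at ωB97M-V/def2-TZVP//B3LYP-D3(BJ)/def2-SVP.

Which partner gives electrons? The frontier orbitals offer two pairings, and the gap from the HOMO of partner A to the LUMO of partner B at B3LYP-D3(BJ)/def2-SVP, 6.3 eV, is larger than the gap from the HOMO of partner B to the LUMO of partner A at B3LYP-D3(BJ)/def2-SVP, 3.9 eV. At the saddle point, partner B has given up 0.03 e of charge at the transition state, and partner A has taken up 0.03 e of charge at the transition state.

What does it cost to bend each partner into shape? The electronic distortion energy of partner A at B3LYP-D3(BJ)/def2-SVP in the gas phase, 18.6 kcal/mol, is larger than that of partner B, 4.7 kcal/mol. Against this cost stands an electronic interaction energy of -20.8 kcal/mol between the two distorted partners at the transition state at B3LYP-D3(BJ)/def2-SVP in the gas phase.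

How high is the climb? The calculation gives a barrier in electronic energy with zero-point energy above the complex of the two partners at ωB97M-V/def2-TZVP//B3LYP-D3(BJ)/def2-SVP in the gas phase that comes to 15.4 kcal/mol.

Where does the step end? It closes the ring with a reaction energy in electronic energy with zero-point energy between the minima at the two ends of the path at ωB97M-V/def2-TZVP//B3LYP-D3(BJ)/def2-SVP in the gas phase that comes to -42.5 kcal/mol.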